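The bonds to be made and broken stand between the labelled atoms of the reaction as drawn: `C[C:7](/[CH:8]=[C:5](/c1ccc(Br)cc1)[CH:2]=[CH2:9])=[C:4]=O>>C[C:7]1=[CH:8][C:5](c2ccc(Br)cc2)=[CH:2][CH2:9][C:4]1=O`. As drawn, from left to right, this step is a six-electron ring closure of a dienylketene to a cyclohexa-2,4-dienone. C4-C9 is the new bond, and no bond breaks. The reactant is an open chain with C4 and C9 at its two ends. C4 is the ketene carbon: it carries the oxygen and is doubly bonded to C7. C7 bears a methyl group and is singly bonded to C8. C8 has one hydrogen and is doubly bonded to C5. C5 bears a para-bromophenyl group and is singly bonded to C2. C2 has one hydrogen and is doubly bonded to C9, a terminal methylene carbon with two hydrogens. The product is a cyclic ketone whose ring has six atoms, in the sequence C4, C7, C8, C5, C2, C9, with C4 as the carbonyl carbon. The new bond joins that carbonyl carbon to the ring methylene C9. C4-C7 drops to a single bond, C8-C5 drops to a single bond, and C2-C9 drops to a single bond. C7-C8 rises to a double bond, and C5-C2 rises to a double bond. In the product the methyl group stands on C7, next to the carbonyl carbon, and the para-bromophenyl group stands on C5, opposite C4 in the ring. The comparison is of electronic energies in the gas phase; each reaction energy is taken between the minima at the two ends of the path; both levels are run on one set of geometries, from B3LYP-D3(BJ)/def2-SVP. This step's reaction energy reads -33.1 kcal/mol at B3LYP-D3(BJ)/def2-SVP and -30.2 kcal/mol at B3LYP-D3(BJ)/def2-TZVP; that is a shift of +2.9 kcal/mol. Within the class, over 67 counted steps, the same change of level shifts the reaction energy by +2.7 kcal/mol in the median, by +2.2 kcal/mol to +3.1 kcal/mol in eight of ten; this step, one of those counted, lies inside that span. Given a further step of the class, the class's rule gives that step's reaction energy at B3LYP-D3(BJ)/def2-TZVP as the one at B3LYP-D3(BJ)/def2-SVP plus 2.7 kcal/mol, usually to within 0.5 kcal/mol, as far as that span reaches from the median; what the margin covers is the shift's spread among the counted steps, not the error of either level. For this step the rule yields -33.1 kcal/mol plus 2.7 kcal/mol, that is -30.4 kcal/mol; the value computed at B3LYP-D3(BJ)/def2-TZVP is -30.2 kcal/mol; the difference, 0.2 kcal/mol, is inside the margin.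

How often such an estimate holds was counted on some computed cases of the class; for further cases it may hold less often.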